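What barrier does the step `[H]/N=[C:2](\C)[CH:7](C(=C)O)/[C-:1]=[O+:3]/[H]>>[H]/N=[C:2](C)/[C:1]([OH:3])=[CH:7]\C(=C)O` have in two kinds of calculation on one set of geometries, and what does that say for a next step of its class?

The bonds that change in this step: a carbon-carbon bond forms, a carbon-carbon bond breaks, a carbon-carbon single bond becomes a double bond and a carbon-oxygen double bond becomes a single bond; the members of its class, steps that start from one molecule, drawn from a public data set and recomputed here, share this pattern. The sorting looks at the changing bonds and at which of them share an atom, at nothing beyond in the molecule; the members hold up to 10 non-hydrogen atoms.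

C1-C2 has to form and C2-C7 has to break, while C1-C7 rises to a double bond and C1-O3 drops to a single bond. In the reactant, C7 bears one hydrogen and has three carbon neighbours: C1, C2 and the hydroxyl-bearing carbon of a hydroxyvinyl group, which ends in a methylene group. C2 is an imine carbon: it bears a methyl group and a double bond to a nitrogen that carries one hydrogen. C1 has two neighbours, C7 and O3, and carries the formal negative charge. O3 carries one hydrogen and the formal positive charge. The reacting atoms C1, C2 and C7 form a three-membered ring at the saddle point, and O3 lies outside that ring. The product is neutral as drawn: the new C1-C2 bond puts the imine carbon on C1, which now bears a hydroxyl group at O3 and a double bond to C7, and C7 now has the hydroxyvinyl carbon as its one carbon neighbour besides C1.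

Gas phase, electronic energies, barriers from the minimum at the reactant end of the path; the geometries come from B3LYP-D3(BJ)/def2-SVP. This step's barrier is 22.5 kcal/mol at B3LYP/def2-SVP and 23.0 kcal/mol at B3LYP-D3(BJ)/def2-SVP: it moves by +0.5 kcal/mol. The class's own record, 62 steps computed alike: a median move of +0.1 kcal/mol, eight of ten from -0.1 kcal/mol to +0.5 kcal/mol: this step lies at the upper edge of that span. The class's median move is small, +0.1 kcal/mol, so it is the allowance that counts; for a next step computed alike expect the barrier at B3LYP-D3(BJ)/def2-SVP within 0.4 kcal/mol of its barrier at B3LYP/def2-SVP plus the class's median: in the class itself that held for eight of ten or more of the steps. For this step the sum of 22.5 kcal/mol and the median is 22.6 kcal/mol; the barrier at B3LYP-D3(BJ)/def2-SVP is 23.0 kcal/mol, 0.4 kcal/mol away, within the allowance; without the median the distance is 0.5 kcal/mol. This step is itself among the 62 steps counted.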